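How high is the barrier for this step? Start with the drawing: `[Pd+:5]([c:6]1sc(C(NCc2ccccc2COCC)=O)c2c1CC(CC2)(C)C)(<-[OH:4][B-:3]([c:2]1sccc1)(O)O)<-[P:1](C(C)(C)C)(C(C)(C)C)C>>[Pd:5](<-[OH:4][B:3](O)O)([c:2]1sccc1)(<-[P:1](C)(C(C)(C)C)C(C)(C)C)[c:6]1sc(C(NCc2c(COCC)cccc2)=O)c2CCC(Cc12)(C)C`. What sits on palladium? Pd5 carries C6 of the fused thiophene that holds the amide, the borate oxygen O4, and P1. The phosphine is di-tert-butylmethylphosphine, bound through P1. What sits on boron? B3 holds O4, two hydroxyl groups and a thiophene ring through C2. C2 already touches Pd5 at the start, though the drawing shows no bond between the two. What happens here is the transmetalation of an aryl boronate to palladium. Pd5-C2 forms and C2-B3 breaks. Both energies and geometries were obtained with OrbMol v2 (a neural network potential).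

A forecaster studied the same drawing, with no number in view. The forecaster took the cationic palladium and the anionic borate as a zwitterion held together through O4, with P1 and C6 as firm ligands. Much of the approach seemed already paid for, and the saddle point was pictured as a compact four-membered ring of Pd5, O4, B3 and C2, reached by stretching the carbon-boron bond and tilting the thienyl ring, with no ligand lost. An electron-rich thiophene carbon and a weak borate carbon-boron bond argued for a low barrier, while the strongly donating phosphine opposite C2 and the strain of the ring pushed back a little. The forecaster judged that cancelling the charge separation, turning boron neutral and trigonal and making a real palladium-carbon bond ought to release much energy. Against that stood boric acid held only weakly opposite the donating C6, and two carbon ligands brought next to each other, which took back part of the gain. The forming bond was pictured as moderately stretched beyond its final length and the breaking bond as clearly stretched, giving an early-to-middle transition state.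

Now for the calculation. Gas-phase electronic energy is meant, counted from the starting form. The step climbs to a saddle point 8.1 kcal/mol above the start. One initial conformer lies behind the barrier. The forecast of 9.0 kcal/mol for the barrier ended up 0.9 kcal/mol too high. Counted from the start, the final form is 3.9 kcal/mol lower. The guess for end minus start, -14.0 kcal/mol, was 10.1 kcal/mol too low. From the final form you face a barrier of 12.0 kcal/mol for the way back.

What does the transition state look like? At the saddle point the four atoms on Pd5 pair off, C2 across from P1 and O4 across from C6. At the saddle point Pd5-C2 measures 2.13 Å; it is 2.30 Å in the first minimum and 2.03 Å in the second minimum. On the forming bond at the saddle point the forecaster named 2.23 Å, which is 0.10 Å too long. C2-B3 is 1.66 Å in the first minimum and 1.98 Å in the transition structure. For the breaking bond at the saddle point the forecast was 1.88 Å, 0.10 Å too short. B3-O4 is 1.54 Å in the first minimum, 1.48 Å at the saddle point and 1.41 Å in the second minimum. In the first minimum the angle C6-Pd5-C2 is 103°, at the transition state 92°, in the second minimum 86°. The potential approximates ωB97M-V/def2-TZVPD. How do the firm ligands respond? In the first minimum Pd5-P1 is 2.27 Å, at the transition state 2.32 Å, in the second minimum 2.39 Å. At the saddle point Pd5-C6 comes to 1.97 Å; it is 1.98 Å in the first minimum and 1.97 Å in the second minimum. No further arrangement of the groups round palladium was computed.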